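One bond has to be made and none broken in `COC(=O)C[C:9]#[N+:5][CH-:8][C:4](OC)=[CH2:3]>>COC(=O)C[C:9]1=[N:5][CH:8]=[C:4](OC)[CH2:3]1`: C9-C3 forms. Along the way C4-C3 drops to a single bond, C9-N5 drops to a double bond and C8-C4 rises to a double bond. The methoxy group stands on C4, and the ester group hangs from C9 through a methylene. The formal charges on N5 and C8 in the reactant are gone in the product, which holds a five-membered ring. The step drawn here, read from left to right, is a 1,5-electrocyclisation of a C-vinyl nitrile ylide.

How high is the climb to the saddle point of this step? A sceptic asks what the word barrier refers to before accepting any number for it. Which kind of energy is meant, counted from which zero, at which level and in which medium? And how far does the number move when one of these choices is changed?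

Unless something else is named, an energy here is an electronic energy at ωB97M-V/def2-TZVP on geometries from B3LYP-D3(BJ)/def2-SVP in the gas phase and a barrier is counted from the reactant at its lowest located minimum. Start with the bare electronic energy: the calculation places the saddle point at an 11.8 kcal/mol barrier in electronic energy above the reactant at its lowest located minimum at ωB97M-V/def2-TZVP//B3LYP-D3(BJ)/def2-SVP in the gas phase.

What happens once the vibrations enter at their zero point? The step then shows an 11.5 kcal/mol barrier in electronic energy with zero-point energy above the reactant at its lowest located minimum at ωB97M-V/def2-TZVP//B3LYP-D3(BJ)/def2-SVP in the gas phase. The enthalpy of activation is the enthalpy difference between the saddle point and the reactant, with the thermal energy of both and the pressure-volume term included. For this step, the calculation has a 10.9 kcal/mol barrier in enthalpy above the reactant at its lowest located minimum at ωB97M-V/def2-TZVP//B3LYP-D3(BJ)/def2-SVP in the gas phase. And free energy? The harmonic treatment brings a 12.4 kcal/mol barrier in free energy (harmonic, 1 atm) above the reactant at its lowest located minimum at ωB97M-V/def2-TZVP//B3LYP-D3(BJ)/def2-SVP in the gas phase. Does the handling of the low modes matter? Treated after Grimme, they bring a 12.0 kcal/mol barrier in free energy (low modes after Grimme, 1 atm) above the reactant at its lowest located minimum at ωB97M-V/def2-TZVP//B3LYP-D3(BJ)/def2-SVP in the gas phase. The standard state is the remaining choice among the kinds of energy. The harmonic figure for it is a 12.4 kcal/mol barrier in free energy (harmonic, 1 M) above the reactant at its lowest located minimum at ωB97M-V/def2-TZVP//B3LYP-D3(BJ)/def2-SVP in the gas phase. With the Grimme treatment, the step has a 12.0 kcal/mol barrier in free energy (low modes after Grimme, 1 M) above the reactant at its lowest located minimum at ωB97M-V/def2-TZVP//B3LYP-D3(BJ)/def2-SVP in the gas phase.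

Now hold the structures fixed and ask what the level does. Level after level on the same structures (the saddle point and the minima on both sides, from B3LYP-D3(BJ)/def2-SVP), the barrier in electronic energy above the reactant at its lowest located minimum in the gas phase reads 13.1 kcal/mol at B3LYP-D3(BJ)/def2-SVP, 14.5 kcal/mol at M06-2X/def2-TZVP, 12.4 kcal/mol at PBE0-D3(BJ)/def2-SVP, 13.0 kcal/mol at ωB97X-D/6-311+G(d,p) and 11.8 kcal/mol at ωB97M-V/def2-TZVP. Against the geometry's own level, going from B3LYP-D3(BJ)/def2-SVP to M06-2X/def2-TZVP//B3LYP-D3(BJ)/def2-SVP, in electronic energy in the gas phase, raises the barrier, counted from the reactant at its lowest located minimum, by 1.4 kcal/mol. Likewise, going from B3LYP-D3(BJ)/def2-SVP to PBE0-D3(BJ)/def2-SVP//B3LYP-D3(BJ)/def2-SVP, in electronic energy in the gas phase, moves the barrier, counted from the reactant at its lowest located minimum, by 0.7 kcal/mol: the two values count as about the same. Again, going from B3LYP-D3(BJ)/def2-SVP to ωB97X-D/6-311+G(d,p)//B3LYP-D3(BJ)/def2-SVP, in electronic energy in the gas phase, moves the barrier, counted from the reactant at its lowest located minimum, by 0.1 kcal/mol: the two values count as about the same.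

What of the medium? Going from the gas phase to a conductor-like polarizable continuum model of acetonitrile at B3LYP-D3(BJ)/def2-SVP, in electronic energy, moves the barrier, counted from the reactant at its lowest located minimum, by 0.6 kcal/mol: the two values count as about the same. Next, going from the gas phase to the SMD (solvation model based on density) continuum model of acetonitrile at B3LYP-D3(BJ)/def2-SVP, in electronic energy, moves the barrier, counted from the reactant at its lowest located minimum, by 0.3 kcal/mol: the two values count as about the same. Then, going from the gas phase to a conductor-like polarizable continuum model of toluene at B3LYP-D3(BJ)/def2-SVP, in electronic energy, moves the barrier, counted from the reactant at its lowest located minimum, by 0.3 kcal/mol: the two values count as about the same. Finally, going from the gas phase to the SMD (solvation model based on density) continuum model of toluene at B3LYP-D3(BJ)/def2-SVP, in electronic energy, moves the barrier, counted from the reactant at its lowest located minimum, by 0.3 kcal/mol: the two values count as about the same.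

Where does the step lead? The path ends at a reaction energy of -39.6 kcal/mol in electronic energy between the minima at the two ends of the path at B3LYP-D3(BJ)/def2-SVP in the gas phase. The step has a reaction energy of -46.5 kcal/mol in electronic energy between the minima at the two ends of the path at ωB97M-V/def2-TZVP//B3LYP-D3(BJ)/def2-SVP in the gas phase.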